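`CO[B:4](OC)[CH2:8][C:6]#[CH:2].CC(=O)OC[CH:5]=[O:7]`

What changes in the bonds when this boron compound meets this aldehyde?

Look for the ring of six atoms at the transition state, B4, C8, C6, C2, C5 and O7, and find them in the reaction as drawn: `CO[B:4](OC)[CH2:8][C:6]#[CH:2].CC(=O)OC[CH:5]=[O:7]>>CO[B:4](OC)[O:7][C@H:5](COC(C)=O)[CH:2]=[C:6]=[CH2:8]`. As drawn, from left to right, this step is a propargylboration of an aldehyde, in which the far end of the triple bond takes the carbonyl carbon over a ring of six.

One partner, `[CH:2]#[C:6][CH2:8][B:4](OC)OC`, has boron B4 carrying two methoxy groups and the methylene carbon C8. From C8 the chain runs on to C6, and C6 is joined by a triple bond to C2, which ends the chain and bears one hydrogen. The other partner, the aldehyde `CC(=O)OC[CH:5]=[O:7]`, has its carbonyl group between C5 and O7, and C5 carries a methylene group with an acetate ester on its oxygen. The product, `[CH2:8]=[C:6]=[CH:2][C@@H:5](COC(C)=O)[O:7][B:4](OC)OC`, is one molecule holding the atoms of both partners. Two bonds are new in it: C2-C5 forms between the end of the triple bond and the carbonyl carbon, and B4-O7 forms between boron and the carbonyl oxygen. One bond is gone: C8-B4 breaks. O7-C5 drops to a single bond. C6-C8 rises to a double bond. C2-C6, drawn triple in the reactant, is drawn double in the product. C2, C6 and C8 make up an allene with a terminal methylene at C8, and B4 is bound to three oxygens. C5 is a stereocentre in the product, drawn as one configuration.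

The level is B3LYP-D3(BJ)/def2-SVP in the gas phase, for geometries and harmonic frequencies too; in this class two molecules become one; both reaction energies are taken between the separate, relaxed molecules of the two sides, the reactant side's energy being taken off the product side's. The correction of this step is +3.5 kcal/mol: its reaction energy is -51.8 kcal/mol in electronic energy and -48.3 kcal/mol with zero-point energy. Zero-point energy is what vibrations hold even at absolute zero; where two molecules join, part of their translation and rotation turns into new vibrations, which add to the product side's zero-point energy. Leaving the class aside and counting all 22,029 computed steps in which two molecules become one, none larger than 28 non-hydrogen atoms, +4.5 kcal/mol is the median correction, and from +3.4 kcal/mol to +5.6 kcal/mol lie four in five; a step of an unknown class can go by this: add 4.5 kcal/mol to its electronic reaction energy, give or take 1.1 kcal/mol. That count is mostly of cycloadditions, though, and a whole class of any kind can lie outside its margin. Set apart as this class, 34 counted steps show a median correction of +3.6 kcal/mol, with +3.1 kcal/mol to +4.2 kcal/mol for four in five; this step lies inside that range. Knowing the class sharpens the estimate: add 3.6 kcal/mol to the electronic reaction energy of a further step to reach the one with zero-point energy, margin 0.6 kcal/mol, as far as that range reaches from the median; the margins told here describe the correction's spread, not the reaction energy's accuracy. This step by the coarser rule: -47.3 kcal/mol, against -48.3 kcal/mol from the calculation, a gap of 1.0 kcal/mol, inside that rule's margin of 1.1 kcal/mol. The class's rule yields -51.8 kcal/mol plus 3.6 kcal/mol, that is -48.2 kcal/mol, and leaves 0.1 kcal/mol to the computed -48.3 kcal/mol: inside the class's margin of 0.6 kcal/mol; the nearer estimate is the class's.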